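The bonds to be made and broken are read from the drawn step, `C[C:7]#[N+:6][CH2-:8].C[C:1]#[C:3]c1ccc(Br)cc1>>C[C:7]1=[N:6][CH2:8][C:3](c2ccc(Br)cc2)=[C:1]1C`. The step drawn here, read from left to right, is a 1,3-dipolar cycloaddition of a nitrile ylide to an alkyne. In the nitrile ylide `C[C:7]#[N+:6][CH2-:8]`, C7 carries a methyl group and is triple-bonded to N6, which bears the formal positive charge; N6 is joined by a single bond to C8, a methylene end with the formal negative charge. In the alkyne `C[C:1]#[C:3]c1ccc(Br)cc1`, C1 carries a methyl group and C3 a bromophenyl group, with the bromine para to the ring carbon bonded to C3. Two bonds form, C7-C1 and C8-C3, and no bond breaks outright. The product `C[C:7]1=[N:6][CH2:8][C:3](c2ccc(Br)cc2)=[C:1]1C` holds a new five-membered ring of C7, N6, C8, C3 and C1, and it carries no formal charge. In that ring C7 bears a methyl group and a double bond to N6, C8 is a methylene bonded to N6 and C3, C3 bears the bromophenyl group, and C1 bears a methyl group and a double bond to C3. Geometries from B3LYP-D3(BJ)/def2-SVP; on them electronic energies in the gas phase, barriers from the complex of the two partners. 12.1 kcal/mol at B3LYP-D3(BJ)/def2-SVP, 13.9 kcal/mol at ωB97M-V/def2-TZVP: this step's barrier moves by +1.8 kcal/mol between the two. The class's own record, 61 steps computed alike: a median move of +1.2 kcal/mol, eight of ten from +0.5 kcal/mol to +1.9 kcal/mol: this step lies inside that span. On a next step computed alike the B3LYP-D3(BJ)/def2-SVP barrier and the class's median together estimate the barrier that ωB97M-V/def2-TZVP would give, allowance 0.7 kcal/mol: of the steps counted, eight of ten or more bear that out. The bare distance between this step's two barriers is 1.8 kcal/mol; counting the median in, the sum is 13.3 kcal/mol, the distance 0.6 kcal/mol: within the allowance. The 61 steps counted include this step.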